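What sits on the reacting atoms, before anything is computed? Take the bromo member, `COC(=O)[C:1]1=[C:3](Br)[N:8](C)[C:7](=[O:10])[C:9]1=[O:2]`. Its ring has five atoms: C1, C3, N8, C7 and C9. C1 carries the methyl ester group and is doubly bonded to C3. C3 carries the bromine and is singly bonded to N8. N8 carries a methyl group and is bonded to the carbonyl carbon C7, which bears O10. C7 is bonded to a second carbonyl carbon, C9, which bears O2, and C9 is bonded back to C1.

Which bonds have to change? The reaction as drawn is `COC(=O)[C:1]1=[C:3](Br)[N:8](C)[C:7](=[O:10])[C:9]1=[O:2]>>COC(=O)[C:1](/[C:3](Br)=[N:8]/C)=[C:9]=[O:2].[C-:7]#[O+:10]`. Two ring bonds break: N8-C7 and C7-C9. C7 leaves with O10 as carbon monoxide, `[C-]#[O+]`, and the remaining atoms open to the ketene `C/[N:8]=[C:3](\Br)[C:1](=[C:9]=[O:2])C(=O)OC`. N8-C3 rises to a double bond, C9-C1 rises to a double bond, C7-O10 rises to a triple bond, and C1-C3 drops to a single bond. Nothing forms between atoms that were apart.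

What differs from member to member? Only the group on C3. The chloro member, `COC(=O)[C:1]1=[C:3](Cl)[N:8](C)[C:7](=[O:10])[C:9]1=[O:2]`, has chlorine there; the methoxy member, `COC(=O)[C:1]1=[C:3](OC)[N:8](C)[C:7](=[O:10])[C:9]1=[O:2]`, has a methoxy group; the fluoro member, `COC(=O)[C:1]1=[C:3](F)[N:8](C)[C:7](=[O:10])[C:9]1=[O:2]`, has fluorine. So three members bind a halogen to C3, and one binds an oxygen that bears a methyl group. The varied group is attached directly to C3, one of the reacting atoms. The ester on C1 and the methyl group on N8 are the same in all four.

What could be guessed from the drawings alone? The forecaster pictured C3 acquiring a partial positive charge as the nitrogen lone pair was redirected. It reasoned that the group on C3 would matter through how well it could feed electron density into that carbon. The forecaster expected that the methoxy group would lower the barrier the most because it would be a strong lone-pair donor. The forecaster judged that fluorine would be the best donor among the halogens, that chlorine would donate less well and that bromine would donate least. The forecaster also thought that the polarizability of chlorine and bromine would help the reactant more than the ordered transition state. The forecaster concluded that the barriers would rise in the order methoxy, fluoro, chloro, bromo.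

What counts as a barrier here? Unless something else is named, an energy here is an electronic energy at ωB97M-V/def2-TZVP on geometries from B3LYP-D3(BJ)/def2-SVP in the gas phase, and a barrier is counted from the reactant at its lowest located minimum. The blind forecast that the barriers would rise in the order the methoxy member, the fluoro member, the chloro member and the bromo member does not hold: in rising order of the barrier in electronic energy above the reactant at its lowest located minimum at ωB97M-V/def2-TZVP//B3LYP-D3(BJ)/def2-SVP in the gas phase: the fluoro member, 36.6 kcal/mol; the bromo member, 39.6 kcal/mol, and the chloro member, 39.8 kcal/mol, about the same; the methoxy member, 43.3 kcal/mol. How wide is that spread? The calculation finds a range of 6.7 kcal/mol between the lowest and the highest value of the barrier in electronic energy above the reactant at its lowest located minimum at ωB97M-V/def2-TZVP//B3LYP-D3(BJ)/def2-SVP in the gas phase in the series.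

The next thing to know is what the atoms are doing at the transition state. For what comes next, by bond order is meant the Wiberg bond order in the IAO basis, by charge the IAO charge, at B3LYP-D3(BJ)/def2-SVP. Where on the path does the saddle point stand? The transition state is late in all four members.

How far have the two breaking bonds come at that point? N8-C7 has made 75% of its change in bond order at the transition state of the bromo member, and C7-C9 has made 65% of its change in bond order. Turning to chlorine on C3, N8-C7 has made 75% of its change in bond order at the transition state of the chloro member, and C7-C9 has made 66% of its change in bond order. The oxygen-bearing ring has a pair of its own: N8-C7 has made 74% of its change in bond order at the transition state of the methoxy member, and C7-C9 has made 72% of its change in bond order. With fluorine on C3, N8-C7 has made 74% of its change in bond order at the transition state of the fluoro member, and C7-C9 has made 67% of its change in bond order.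

Percentages of change are one measure, and a distance is another. What length does C7-C9 have at the saddle point? In rising order of the length of C7-C9 at the transition state: the bromo member, 2.17 Å, and the chloro member, 2.18 Å, and the fluoro member, 2.20 Å, about the same; the methoxy member, 2.26 Å.

Then the charges, one atom at a time. Start with C7, the atom that leaves with O10. In rising order of the charge on C7 at the transition state: the methoxy member, 0.18 e; the bromo member, 0.21 e, and the chloro member, 0.21 e, and the fluoro member, 0.21 e, about the same. At C9, the atom that ends up in the ketene, the calculation has 0.44 e on C9 at the transition state of the bromo member and 0.45 e on C9 at the transition state of the chloro member. Beside them stand 0.46 e on C9 at the transition state of the methoxy member and 0.45 e on C9 at the transition state of the fluoro member. What charge does N8 carry at that point? In rising order of the charge on N8 at the transition state: the methoxy member, -0.27 e, and the fluoro member, -0.26 e, about the same; the chloro member, -0.22 e, and the bromo member, -0.21 e, about the same. Does the charge on N8 go along with the barrier here?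

Among the four members, in two of the four pairs that differ in both, the lower barrier in electronic energy above the reactant at its lowest located minimum at ωB97M-V/def2-TZVP//B3LYP-D3(BJ)/def2-SVP in the gas phase goes with the more negative charge on N8 at the transition state, in the other two with the less negative: the two do not go one way together; in one further pair the barrier differs though that charge does not.

Now the reaction energies. What has to be known is the cost of going from each reactant to its two separate products. The calculation assigns a reaction energy of 23.3 kcal/mol in electronic energy between the separate, relaxed molecules of the two sides at ωB97M-V/def2-TZVP//B3LYP-D3(BJ)/def2-SVP in the gas phase for the bromo member. Next stands a reaction energy of 24.3 kcal/mol in electronic energy between the separate, relaxed molecules of the two sides at ωB97M-V/def2-TZVP//B3LYP-D3(BJ)/def2-SVP in the gas phase for the chloro member. The ring with oxygen on C3 comes with a reaction energy of 30.4 kcal/mol in electronic energy between the separate, relaxed molecules of the two sides at ωB97M-V/def2-TZVP//B3LYP-D3(BJ)/def2-SVP in the gas phase for the methoxy member. With fluorine on C3 there is a reaction energy of 21.6 kcal/mol in electronic energy between the separate, relaxed molecules of the two sides at ωB97M-V/def2-TZVP//B3LYP-D3(BJ)/def2-SVP in the gas phase for the fluoro member. Does the reaction energy go along with the barrier here?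

Among the four members, in every pair that differs in both, the lower barrier in electronic energy above the reactant at its lowest located minimum at ωB97M-V/def2-TZVP//B3LYP-D3(BJ)/def2-SVP in the gas phase goes with the lower reaction energy between the separate, relaxed molecules of the two sides.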